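`C[C:9]1=[C:7](C(F)(F)F)[CH2:5][O:8][S@@:1](=O)[CH2:2]1`

A: On the drawn ring, C9 bears a methyl group and C7 bears a trifluoromethyl group. C5 and C2 are methylene carbons, and S1 bears an exocyclic oxygen beside its ring bond to O8. The step as drawn is `C[C:9]1=[C:7](C(F)(F)F)[CH2:5][O:8][S@@:1](=O)[CH2:2]1>>C[C:9]([C:7](C(F)(F)F)=[CH2:5])=[CH2:2].O=[S:1]=[O:8]`.

B: Which bonds change?

A: C2-S1 and C5-O8 break. C9-C7 drops to a single bond. C2-C9 and C7-C5 rise to double bonds, and O8-S1 rises to a double bond. The reacting atoms form a ring of six atoms at the transition state, which has an exo shape.

B: And the name of the step?

A: The step drawn here, read from left to right, is a retro-hetero-Diels-Alder loss of sulfur dioxide from a sultine to a diene.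

B: What would one expect from the structures alone?

A: The forecaster reasoned that the methyl group on C9 would stabilise partial positive character at C2 as C2-S1 lengthened, but was probably mistaken, since a methyl group on the middle carbon of an allyl unit does little to stabilise such a charge. It reasoned that the trifluoromethyl group next to C5 should slow the step somewhat, with positive character building at C5. The forecaster expected the reaction to be uphill in electronic energy, because two ring bonds would be traded for two pi bonds and a sulfur-oxygen double bond.

B: How high is the climb?

A: Here the level is ωB97M-V/def2-TZVP//B3LYP-D3(BJ)/def2-SVP in the gas phase, energies are told in electronic energy and a barrier is measured from the reactant at its lowest located minimum, save where something else is named. The calculation gives a barrier of 24.1 kcal/mol at ωB97M-V/def2-TZVP//B3LYP-D3(BJ)/def2-SVP in the gas phase, in electronic energy, above the reactant at its lowest located minimum. On that height, the blind forecast of 28.0 kcal/mol for the barrier in electronic energy above the reactant at its lowest located minimum at ωB97M-V/def2-TZVP//B3LYP-D3(BJ)/def2-SVP in the gas phase proved 3.9 kcal/mol too high.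

B: And with the vibrations included?

A: Next comes a barrier of 22.3 kcal/mol at ωB97M-V/def2-TZVP//B3LYP-D3(BJ)/def2-SVP in the gas phase, in electronic energy with zero-point energy, above the reactant at its lowest located minimum. Beside it stands a barrier of 22.4 kcal/mol at ωB97M-V/def2-TZVP//B3LYP-D3(BJ)/def2-SVP in the gas phase, in enthalpy, above the reactant at its lowest located minimum.

B: What is the free energy of activation?

A: It is the quantity that enters the rate of a step at a given temperature. Here the climb comes out as a barrier of 22.1 kcal/mol at ωB97M-V/def2-TZVP//B3LYP-D3(BJ)/def2-SVP in the gas phase, in free energy (harmonic, 1 atm), above the reactant at its lowest located minimum.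

B: Then the standard state?

A: The other standard state brings a barrier of 22.1 kcal/mol at ωB97M-V/def2-TZVP//B3LYP-D3(BJ)/def2-SVP in the gas phase, in free energy (harmonic, 1 M), above the reactant at its lowest located minimum.

B: Same geometries, other functionals?

A: The barrier in electronic energy above the reactant at its lowest located minimum in the gas phase, always with the saddle point and the minima on both sides as optimised at B3LYP-D3(BJ)/def2-SVP, comes to 18.6 kcal/mol at B3LYP-D3(BJ)/def2-SVP, 24.4 kcal/mol at M06-2X/def2-TZVP, 21.6 kcal/mol at PBE0-D3(BJ)/def2-TZVP, 26.7 kcal/mol at ωB97X-D/def2-SVP and 24.1 kcal/mol at ωB97M-V/def2-TZVP.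

B: And a continuum solvent?

A: First, the barrier, counted from the reactant at its lowest located minimum, moves by 0.7 kcal/mol on the way from the gas phase into the SMD (solvation model based on density) continuum model of toluene, at B3LYP-D3(BJ)/def2-SVP, in electronic energy: the two values count as about the same. Then, the barrier, counted from the reactant at its lowest located minimum, rises by 1.2 kcal/mol on the way from the gas phase into the SMD (solvation model based on density) continuum model of acetonitrile, at B3LYP-D3(BJ)/def2-SVP, in electronic energy.

B: Where does the step lead?

A: The path has a 3.1 kcal/mol reaction energy at ωB97M-V/def2-TZVP//B3LYP-D3(BJ)/def2-SVP in the gas phase, in electronic energy, between the minima at the two ends of the path. The step ends with a 7.0 kcal/mol reaction energy at ωB97M-V/def2-TZVP//B3LYP-D3(BJ)/def2-SVP in the gas phase, in electronic energy, between the separate, relaxed molecules of the two sides. The blind forecast of 6.0 kcal/mol for the reaction energy in electronic energy between the separate, relaxed molecules of the two sides at ωB97M-V/def2-TZVP//B3LYP-D3(BJ)/def2-SVP in the gas phase proved 1.0 kcal/mol too low, which counts as a hit.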